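Question: for the step `c1ccc([C:3]#[N+:1][S-:5])cc1.CS[C:6]#[C:8]C>>CS[c:6]1[c:3](-c2ccccc2)[n:1][s:5][c:8]1C`, where along the path does the transition state lie, and how high is the barrier?

The partner `c1ccc([C:3]#[N+:1][S-:5])cc1` holds the chain of C3, N1 and S5. C3 carries the phenyl ring and is triple-bonded to N1 as drawn. N1 bears the formal positive charge, and S5, at the other end of the chain, bears the formal negative charge. The two atoms that take on new partners, C3 and S5, therefore sit at the two ends of that chain, with N1 between them. The other partner, `CS[C:6]#[C:8]C`, has a triple bond between C6 and C8. C6 carries the methylthio group and C8 carries a methyl group, so the two alkyne carbons have different neighbours.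

The drawn product `CS[c:6]1[c:3](-c2ccccc2)[n:1][s:5][c:8]1C` has a five-membered ring holding one nitrogen and one sulfur atom, with the phenyl ring, the methylthio group and the methyl group as its three substituents. Two bonds form, C3-C6 and S5-C8. The carbon with the phenyl ring thus comes to stand next to the carbon with the methylthio group, and the sulfur next to the carbon with the methyl group.

The step drawn here, read from left to right, is a 1,3-dipolar cycloaddition of a nitrile sulfide to an alkyne.

Three things stay open: where the transition state lies, how far the bond changes have come there, and how high the barrier is. For the numbers that answer them, here the level is B3LYP-D3(BJ)/def2-SVP in the gas phase, energies are told in electronic energy and a barrier is measured from the complex of the two partners, save where something else is named. Likewise, bond orders are Wiberg bond orders in the IAO basis.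

Where does the transition state lie? The transition state comes at 24% of the stretch of the path in which the bonds change.

How far have the bond changes come at that transition state? Judged by how far the bond changes have come at the transition state, 19% on average (under 40% early, over 60% late), the transition state is early; the per cent of the stretch says where it lies on the way, which is another measure.

Now look at the pair C3 and C6 and the pair S5 and C8. Once 25% of the stretch of the path in which the bonds change lies behind, the electronic energy at B3LYP-D3(BJ)/def2-SVP in the gas phase has come to 16.2 kcal/mol above the complex of the two partners; C3-C6 measures 2.34 Å (bond order 0.23), S5-C8 measures 2.66 Å (0.25).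

How high is the barrier? The calculation gives a barrier of 16.2 kcal/mol above the complex of the two partners, in electronic energy at B3LYP-D3(BJ)/def2-SVP in the gas phase. Beside it stands a barrier of 18.1 kcal/mol above the complex of the two partners, in electronic energy at ωB97M-V/def2-TZVP//B3LYP-D3(BJ)/def2-SVP in the gas phase.

Along the path the bonds change in one stage.

Then the same two pairs of atoms, C3 with C6 and S5 with C8, come up again. Once 99% of the stretch of the path in which the bonds change lies behind, the electronic energy at B3LYP-D3(BJ)/def2-SVP in the gas phase has come to 52.9 kcal/mol below the complex of the two partners; C3-C6 measures 1.48 Å (bond order 1.16), S5-C8 measures 1.82 Å (1.09).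

The path goes on beyond the point at 99% of that stretch: the energy there is still 16.6 kcal/mol above the minimum at the product end of the path. The whole step has a reaction energy that comes to -69.5 kcal/mol between the minima at the two ends of the path, in electronic energy at B3LYP-D3(BJ)/def2-SVP in the gas phase. This step's reaction energy is better taken from ωB97M-V/def2-TZVP, which on the same geometries gives -77.4 kcal/mol.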